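`C/[CH:2]=[C:4](\N)[C:7](=O)[C@H:3](C)N`

Amino groups stand on both neighbours of the carbonyl carbon C7 in the reaction `C/[CH:2]=[C:4](\N)[C:7](=O)[C@H:3](C)N>>C[C@H:2]([C:4](N)=[C:7]=O)[C@H:3](C)N`: one on C4, the other on C3. A class here gathers steps in which the same bonds change; in this step a carbon-carbon bond forms, a carbon-carbon bond breaks, a carbon-carbon single bond becomes a double bond and a carbon-carbon double bond becomes a single bond; its fellow members are steps that start from one molecule, from two public data sets, recomputed here. For the class it counts which bonds change and which of them share an atom, nothing else in the molecule; no member has more than 10 non-hydrogen atoms. The reactant is an open-chain ketone whose six carbons form an unbranched chain, with the carbonyl carbon C7 bonded to C4 and to C3. C4 is an alkene carbon: it bears the amino group and is double-bonded to C2, which bears a methyl group and one hydrogen. C3, the other neighbour of C7, is a stereocentre bearing a methyl group, the second amino group and one hydrogen. In this step C3-C7 breaks and C3-C2 forms, while C7-C4 rises to a double bond and C4-C2 drops to a single bond. At the saddle point the reacting atoms C2, C3, C7 and C4 form a ring of four atoms. The product is a ketene: C7 now bears the oxygen and C4, with a double bond to each. C4 bears the amino group and C2. C2 is now a branch point of the chain and a stereocentre as drawn, bearing its methyl group, one hydrogen, C4 and C3. The two barriers told here count from the minimum at the reactant end of the path; in this class one molecule passes through the saddle point; all at B3LYP-D3(BJ)/def2-SVP, geometries and harmonic frequencies too, as an ideal gas at 298.15 K and 1 atm. To reach a free energy of activation the electronic barrier is corrected for zero-point energy, for thermal enthalpy and, through minus the temperature times its change, for entropy. In electronic energy the barrier is 80.2 kcal/mol, in free energy 77.7 kcal/mol: this step's correction comes to -2.5 kcal/mol. Counted over 812 of the class's steps, the correction has a median of -2.1 kcal/mol; the middle four fifths reach from -3.8 kcal/mol to -0.1 kcal/mol; the step told here lies inside that range. For a further step of the class: its electronic barrier less 2.1 kcal/mol, margin 2.0 kcal/mol: enough in at least four of five counted steps. What the median correction gives here, 78.1 kcal/mol, misses the computed 77.7 kcal/mol by 0.4 kcal/mol: inside the margin.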